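The forecaster pictured one concerted cyclic addition of a nitrogen-hydrogen unit across a carbon-nitrogen double bond. Partner A is `[NH2:1]/[CH:3]=[N:4]/N`, which bears N1, C3, N4 and H1, and partner B is `[H]/[N:2]=[CH:9]/N(C)O`, which bears N2 and C9. N4 carries an amino group, and C9 carries an amino nitrogen with a methyl and a hydroxy group on it. The drawings fix what has to happen: C9-N4 forms, N1-H1 breaks and N2-H1 forms. Along the same chain N1-C3 rises to a double bond, while C3-N4 and C9-N2 each drop to a single bond. The reacting atoms make a ring of six at the transition state.

The forecaster reasoned that the amino group on N4 would make that nitrogen somewhat more nucleophilic. It expected the substituent on C9 to push lone-pair density into the carbon-nitrogen double bond, which should make C9 less electrophilic than in a bare imine. The forecaster judged that a hydrogen moving between two nitrogens of similar basicity would neither drive nor strongly impede the step. The forecaster concluded that the group on C9 would push the barrier upward.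

The forecaster assumed a fairly synchronous transition state for an addition of this type. The forecaster pictured the forming C9-N4 bond stretched beyond its final length yet clearly bonding. The forecaster expected H1 to sit between N1 and N2, slightly closer to N1. The forecaster concluded that the transition state would be central between reactants and product.

The energies come next, and a convention comes with them. What follows is electronic energy at M06-2X/def2-TZVP on geometries from B3LYP-D3(BJ)/def2-SVP in the gas phase wherever nothing else is named, with each barrier counted from the separated molecules. The frontier orbitals of the two molecules open the account. The calculation gives partner A the HOMO of partner A at -5.2 eV at B3LYP-D3(BJ)/def2-SVP and the LUMO of partner A at 1.0 eV at B3LYP-D3(BJ)/def2-SVP. Partner B answers with the HOMO of partner B at -6.2 eV at B3LYP-D3(BJ)/def2-SVP and the LUMO of partner B at 0.5 eV at B3LYP-D3(BJ)/def2-SVP. Across the pair, the gap from the HOMO of partner B to the LUMO of partner A at B3LYP-D3(BJ)/def2-SVP, 7.2 eV, is larger than the gap from the HOMO of partner A to the LUMO of partner B at B3LYP-D3(BJ)/def2-SVP, 5.7 eV.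

Now the height of the step. One figure for the climb is a barrier in electronic energy above the separated molecules at B3LYP-D3(BJ)/def2-SVP in the gas phase that comes to 13.7 kcal/mol. That figure can be opened up into the cost of deforming each molecule and the attraction between the deformed pair. The 6.1 kcal/mol of electronic energy to distort partner A, the 27.8 kcal/mol of electronic energy to distort partner B and the electronic interaction energy of -20.2 kcal/mol between them add up to the barrier of 13.7 kcal/mol in electronic energy above the separated molecules at B3LYP-D3(BJ)/def2-SVP in the gas phase. The reference figure of this discussion is a barrier in electronic energy above the separated molecules at M06-2X/def2-TZVP//B3LYP-D3(BJ)/def2-SVP in the gas phase that comes to 16.2 kcal/mol. The blind forecast of 28.0 kcal/mol for the barrier in electronic energy above the separated molecules at M06-2X/def2-TZVP//B3LYP-D3(BJ)/def2-SVP in the gas phase came out 11.8 kcal/mol too high.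

The saddle point of this step comes with a single imaginary frequency of 277i cm-1. Its geometry can now be read bond by bond. The new carbon-nitrogen link appears in the optimised structures as C9-N4 measuring 1.47 Å at the product end of the path and C9-N4 measuring 1.82 Å at the transition state. The forecast of 1.75 Å for C9-N4 came out 0.07 Å too short, which counts as a hit. The new link to the hydrogen has N2-H1 measuring 1.03 Å at the product end of the path, against N2-H1 measuring 1.75 Å at the transition state. The forecast of 1.30 Å for N2-H1 came out 0.45 Å too short. The link that the hydrogen leaves shows N1-H1 measuring 1.03 Å at the reactant end of the path and N1-H1 measuring 1.06 Å at the transition state.

Lengths leave the electronic side of the step open. For that side, the charges are IAO charges and the bond orders are of Wiberg's kind, in the IAO basis, at B3LYP-D3(BJ)/def2-SVP. The three bonds made and broken stand at C9-N4 with a bond order of 0.49 at the transition state, N2-H1 with a bond order of 0.15 and N1-H1 with a bond order of 0.74. Around the ring the calculation has N1-C3 with a bond order of 1.37, C3-N4 with a bond order of 1.57 and C9-N2 with a bond order of 1.47. Charge passes between the molecules: partner A has given up 0.31 e of charge at the transition state, and partner B has taken up 0.31 e of charge at the transition state. At the atom receiving the hydrogen, the calculation sets N2 with a charge of -0.51 e at the reactant end of the path beside N2 with a charge of -0.67 e at the transition state.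

How far have the bonds come, and in what sequence? Along the path C9-N4 changes before N2-H1, and along the path N1-H1 and N2-H1 change together. C9-N4 has covered 52% of the way to its product bond order at the transition state. N2-H1 has covered 8% of the way to its product bond order, and N1-H1 has covered 10% of the way to its product bond order. The transition state is thus less synchronous than the forecaster assumed. The three forming and breaking bonds have made 23% of their change in bond order on average. The blind forecast that the transition state would be central does not hold: the saddle point is early.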